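Which bonds can an amide carbonyl group and a secondary amine exchange when the two meet in a four-membered ring of reacting atoms? The reactants are `NC=O` and `CCNC`, and two channels are told here. Channel 1 reads `C[NH:6][CH2:7]C.N[CH:9]=[O:2]>>C[NH:6][CH:9](N)[O:2][CH2:7]C`. The amine nitrogen N6 adds to the carbonyl carbon C9, and the ethyl group's methylene carbon C7 is handed from nitrogen to oxygen. N6-C9 forms, C7-O2 forms, C7-N6 breaks, and C9-O2 drops to a single bond. The product is `CCOC(N)NC`. Channel 2 reads `N[CH:9]=[O:2].CNC[CH3:1]>>CNC[CH2:1][CH:9](N)[OH:2]`. Here the methyl end of the ethyl group, C1, adds to C9 and gives its hydrogen H1 to the oxygen. C9-C1 forms, O2-H1 forms, C1-H1 breaks, and C9-O2 again drops to a single bond. The product is `CNC[CH2:1][CH:9](N)[OH:2]`. Both saddle points hold a ring of four reacting atoms, and both share C9 and O2; the other two ring atoms differ. How far has each bond come at its saddle point, how evenly do the bonds change, and how high does each barrier stand?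

A word on the measure: the bond orders are of Wiberg's kind, in the IAO basis, at B3LYP-D3(BJ)/def2-SVP on the data set's geometries. In channel 1 the bond to the carbonyl carbon is asked about at the start: N6-C9 has made 87% of its change in bond order at the transition state of channel 1. The two bonds at C7 show the exchange of the ethyl group: C7-N6 has made 60% of its change in bond order, and C7-O2 has made 41% of its change in bond order. As for the two bonds that form, at the transition state of channel 1, N6-C9 is further along than C7-O2. For the whole ring, on average the three forming and breaking bonds stand at 63% of their change in bond order at the transition state of channel 1, and the transition state of channel 1 is late.

In channel 2 the hydrogen shift is described by two shares: C1-H1 has made 79% of its change in bond order at the transition state of channel 2, and O2-H1 has made 69% of its change in bond order. The carbon-carbon bond stands apart: C9-C1 has made 27% of its change in bond order. Set against the new bond to hydrogen, O2-H1 is further along than C9-C1 at the transition state of channel 2. For this ring, on average the three forming and breaking bonds stand at 58% of their change in bond order at the transition state of channel 2, and the transition state of channel 2 is central.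

Now the energies, with their convention: unless something else is named, an energy here is an electronic energy at B3LYP-D3/TZVP in the gas phase, and a barrier is counted from the separate reactants, each as the data set optimised it on its own. The energies are the RGD1 data set's own, at B3LYP-D3/TZVP; the set assigned each saddle point to its reaction with a trained classifier and reports no path followed from any of them at a DFT level; bond orders and charges are ours, at B3LYP-D3(BJ)/def2-SVP on the data set's geometries. The calculation finds that from channel 1 to channel 2 the barrier in electronic energy at B3LYP-D3/TZVP in the gas phase (above the separate reactants, each as the data set optimised it on its own) goes up by 6.4 kcal/mol, from 70.9 kcal/mol to 77.3 kcal/mol. No winner is named among these channels: the data set holds further channels from this reactant that are not told here. On the product sides, the reaction energy in electronic energy at B3LYP-D3/TZVP in the gas phase (between the molecules of the two sides, each as the data set optimised it on its own) on channel 2, 3.1 kcal/mol, is lower than that on channel 1, 7.3 kcal/mol.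

What sets the two transition states apart? On the overall advance of the bonds, the mean share of their change in bond order that the three forming and breaking bonds have made at the transition state of channel 1, 63%, and that at the transition state of channel 2, 58%, are about the same. On the evenness of the bond changes, the synchronicity at the transition state of channel 2, 0.73, is smaller than that at the transition state of channel 1, 0.81.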